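`C=C/C=C/[c:9]1o[cH:5][cH:2][cH:4]1.C=C[CH:3]=[O:8]`

Two bonds have to be made: C5-C3 forms between a ring carbon of the furan `C=C/C=C/[c:9]1[cH:4][cH:2][cH:5]o1` and the carbonyl carbon of `C=C[CH:3]=[O:8]`, and C9-O8 forms between the ring carbon that carries the butadienyl chain and the carbonyl oxygen. In the same step C5-C2 drops to a single bond, C4-C9 drops to a single bond, C2-C4 rises to a double bond, and C3-O8 drops to a single bond. The reacting atoms form a ring of six atoms at the transition state, which is exo, and the product is the bicyclic acetal `C=C/C=C/[C@]12C=C[C@H](O1)[C@H](C=C)O2`. The vinyl group of the aldehyde and the side chain of the furan are drawn unchanged on both sides. How high is this saddle point, and how far does the answer depend on what is meant by the barrier? A convention comes first: unless something else is named, an energy here is an electronic energy at ωB97M-V/def2-TZVP on geometries from B3LYP-D3(BJ)/def2-SVP in the gas phase, and a barrier is counted from the separated molecules. For the bare potential surface the calculation gives a 26.6 kcal/mol barrier in electronic energy above the separated molecules at ωB97M-V/def2-TZVP//B3LYP-D3(BJ)/def2-SVP in the gas phase. The next kind of energy brings in the vibrational ground states, and going from electronic energy to electronic energy with zero-point energy at B3LYP-D3(BJ)/def2-SVP in the gas phase raises the barrier, counted from the separated molecules, by 1.3 kcal/mol. With thermal terms, going from electronic energy to enthalpy at B3LYP-D3(BJ)/def2-SVP in the gas phase moves the barrier, counted from the separated molecules, by 0.5 kcal/mol, which counts as about the same. The free energy is a different matter: going from electronic energy to free energy (harmonic, 1 atm) at B3LYP-D3(BJ)/def2-SVP in the gas phase raises the barrier, counted from the separated molecules, by 14.2 kcal/mol. When the low modes are handled after Grimme, the same saddle point has a 41.3 kcal/mol barrier in free energy (low modes after Grimme, 1 atm) above the separated molecules at ωB97M-V/def2-TZVP//B3LYP-D3(BJ)/def2-SVP in the gas phase. The standard state of a free energy for dissolved species is a fixed reference concentration of each species, in place of the reference pressure used for a gas. On that reference the step shows a 38.9 kcal/mol barrier in free energy (harmonic, 1 M) above the separated molecules at ωB97M-V/def2-TZVP//B3LYP-D3(BJ)/def2-SVP in the gas phase. What do other levels of theory make of the same geometries? Side by side, the barrier in electronic energy above the separated molecules in the gas phase, always with the saddle point and the minima on both sides as optimised at B3LYP-D3(BJ)/def2-SVP, comes to 28.0 kcal/mol at B3LYP-D3(BJ)/def2-SVP, 26.2 kcal/mol at M06-2X/6-31G(d), 25.4 kcal/mol at PBE0-D3(BJ)/def2-TZVP, 27.8 kcal/mol at ωB97X-D/def2-SVP and 26.6 kcal/mol at ωB97M-V/def2-TZVP. Set against the level of the geometry, in electronic energy in the gas phase, the change from B3LYP-D3(BJ)/def2-SVP to M06-2X/6-31G(d)//B3LYP-D3(BJ)/def2-SVP lowers the barrier, counted from the separated molecules, by 1.8 kcal/mol. Likewise, in electronic energy in the gas phase, the change from B3LYP-D3(BJ)/def2-SVP to PBE0-D3(BJ)/def2-TZVP//B3LYP-D3(BJ)/def2-SVP lowers the barrier, counted from the separated molecules, by 2.6 kcal/mol. For the remaining functional with the small basis, in electronic energy in the gas phase, the change from B3LYP-D3(BJ)/def2-SVP to ωB97X-D/def2-SVP//B3LYP-D3(BJ)/def2-SVP moves the barrier, counted from the separated molecules, by 0.2 kcal/mol, which counts as about the same. The surrounding medium is the final variable. For the apolar solvent, going from the gas phase to the SMD (solvation model based on density) continuum model of toluene at B3LYP-D3(BJ)/def2-SVP, in electronic energy, moves the barrier, counted from the separated molecules, by 0.2 kcal/mol, which counts as about the same. For the polar one, going from the gas phase to the SMD (solvation model based on density) continuum model of acetonitrile at B3LYP-D3(BJ)/def2-SVP, in electronic energy, moves the barrier, counted from the separated molecules, by 0.3 kcal/mol, which counts as about the same.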